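`[N-:7]=[N+:5]=[O:3].COCC[C:6]#[CH:2]`

The ring in which the bonds change has five atoms, O3, N5, N7, C2 and C6, and the reaction as drawn is `[N-:7]=[N+:5]=[O:3].COCC[C:6]#[CH:2]>>COCC[c:6]1[o:3][n:5][n:7][cH:2]1`. As drawn, from left to right, this step is a 1,3-dipolar cycloaddition of nitrous oxide to an alkyne. Two molecules stand on the left. Nitrous oxide, `[N-:7]=[N+:5]=[O:3]`, is an open chain of three atoms, with O3 at one end, a formal positive charge on the central N5 and a formal negative charge on N7 at the other end. The alkyne, `[CH:2]#[C:6]CCOC`, has its triple bond between C6 and C2 at the end of a methoxyethyl chain. One molecule stands on the right: `COCC[c:6]1[cH:2][n:7][n:5][o:3]1`, an oxadiazole whose ring carries no formal charge. Two bonds are new on the product side, and each joins an end of the nitrous oxide chain to an alkyne carbon. O3-C6 forms at the carbon that carries the methoxyethyl chain, and N7-C2 forms at the carbon that carries a hydrogen atom. No link between two atoms is gone, and the product draws C6-C2 as a bond of the oxadiazole ring in place of the triple bond. Everything here is at B3LYP-D3(BJ)/def2-SVP in the gas phase, the geometries and harmonic frequencies too; both reaction energies are differences between the separate, relaxed molecules of the two sides, product side less reactant side; the class is one in which two molecules become one; 298.15 K, every species an ideal gas at 1 atm; the entropy term means minus the temperature times the entropy of the product side less that of the reactant side, so lost entropy shows as a plus. The electronic reaction energy of this step, -47.1 kcal/mol, becomes -32.1 kcal/mol in free energy: the correction amounts to +15.0 kcal/mol. By itself the entropy term is +12.5 kcal/mol: of two molecules' translation and rotation only one molecule's is left in the product; the rest of the correction, +2.5 kcal/mol, is zero-point energy and thermal enthalpy. Whatever the class, over 30,148 computed steps in which two molecules become one, the largest with 28 non-hydrogen atoms, the median of the corrections is +18.1 kcal/mol and four in five fall between +16.0 kcal/mol and +19.8 kcal/mol; without a class to go by, the rule by the count of molecules gives the estimate: the electronic reaction energy plus 18.1 kcal/mol, with a margin of 2.1 kcal/mol. That margin comes from the classes counted, most of them cycloadditions, and does not hold for every class: many steps that join two molecules add only about 15 kcal/mol. Taken by itself, this class has 119 counted steps with a median correction of +15.0 kcal/mol, and +14.5 kcal/mol to +16.3 kcal/mol holds four in five; the step told here stands inside that range. With the class known, add 15.0 kcal/mol to a further step's electronic reaction energy to get the one in free energy, with a margin of 1.3 kcal/mol, that range's farthest reach from its median, which covers at least four in five of the counted steps; it is the correction's spread that the margin measures: how accurate the reaction energy is at this level is another matter. For this step the count of molecules alone leads to -29.0 kcal/mol, the calculation to -32.1 kcal/mol: a gap of 3.1 kcal/mol, outside the count's margin of 2.1 kcal/mol. The class's rule on this step: -47.1 kcal/mol plus 15.0 kcal/mol gives -32.1 kcal/mol, which is the computed value to the tenth; on this step the class's rule is the closer of the two.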